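Start with what sits at the reacting atoms, straight from the drawing: `C[C@H:5]1[CH:6]=[C:9](c2ccc([N+](=O)[O-])cc2)[CH2:4][S:8]1(=O)=O>>C/[CH:5]=[CH:6]\[C:9](c1ccc([N+](=O)[O-])cc1)=[CH2:4].O=[S:8]=O`. As drawn, from left to right, this step is a cheletropic loss of sulfur dioxide from a 3-sulfolene to a diene.

The reactant is a five-membered ring of four carbons and one sulfur, a cyclic sulfone. S8 carries two oxo oxygens, and its two ring neighbours are C4 and C5. C4 is a plain methylene with two hydrogens and no substituent, bonded on its other side to C9. C5 is the substituted carbon on sulfur: it bears a methyl group and one hydrogen, and it is the only stereocentre in the ring. C6, next to C5, has one hydrogen and is joined to C9 by the one double bond of the ring. C9 holds the aryl group, a para-nitrophenyl ring, and has no hydrogen. So the aryl group stands on the alkene carbon bonded to the methylene, and the methyl group stands on the saturated carbon bonded to the other alkene carbon.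

Two bonds break, C5-S8 and C4-S8, and both belong to S8, which leaves as free sulfur dioxide with its two oxygens. The other three changes are changes of order along the carbon chain: C5-C6 rises to a double bond, C9-C4 rises to a double bond, and C6-C9 drops to a single bond. In the open-chain diene, C4 is a terminal methylene on C9, C5 keeps its methyl group and hydrogen but is a stereocentre no more, and the methyl group and C9 stand cis across C5-C6 as drawn. The aryl ring and its nitro group carry through as they are.

Geometries from B3LYP-D3(BJ)/def2-SVP; on them electronic energies in the gas phase, barriers from the reactant at its lowest located minimum. +1.9 kcal/mol: by so much this step's barrier moves from M06-2X/def2-TZVP, 36.0 kcal/mol, to ωB97M-V/def2-TZVP, 37.9 kcal/mol. In its class, 477 steps computed alike, the same change comes to +2.1 kcal/mol in the median and to between +1.7 kcal/mol and +2.7 kcal/mol in eight of ten: this step lies inside that span. Add the class's median to a barrier at M06-2X/def2-TZVP: in eight of ten or more of these steps the sum lay within 0.6 kcal/mol of the barrier at ωB97M-V/def2-TZVP; on a next step of the class allow for as much. Held against this step: the sum, 38.1 kcal/mol, lies 0.2 kcal/mol from the barrier at ωB97M-V/def2-TZVP, 37.9 kcal/mol: inside the allowance.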